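What the forecaster had before it was limited to the drawn structures, the list of bonds that change, and the level and medium of the calculation to come. It had no geometry, no energy and no bond order. The reaction is `C#[CH:8].C=[C:2](C)[C:4](C)=O>>C#[C:8][C:4](C)=O.C=[CH:2]C`, and partner A is `C#[CH:8]`, which bears C8 and H8, and partner B is `C=[C:2](C)[C:4](C)=O`, which bears C2 and C4. Read off the drawings, C8-H8 breaks and C4-C2 breaks, while C2-H8 forms and C4-C8 forms. The net change hands the acetyl group from the propenyl carbon C2 to the alkyne carbon C8, and the hydrogen H8 goes the opposite way. The reacting atoms C8, H8, C2 and C4 make up a ring of four atoms at the transition state.

From this the forecaster reasoned toward four quantities. It reasoned that a closed-shell exchange of single bonds through a ring of this size should be electronically disfavoured, and that the barrier should therefore stand above those of ordinary pericyclic reactions. The forecaster argued that the acidity of the alkyne hydrogen and the electrophilic character of C4 would lend the exchange some polar character, and that this would take something off the barrier. The forecaster judged the balance of bonds traded to be close to even, so it expected a transition state that would be central. At such a point the forecaster pictured H8 as shared about evenly between C8 and C2, and its guess for C2-H8 was made accordingly. It thought that carbon-carbon bond formation would trail the hydrogen transfer, so that C4-C8 should still be long at the saddle point.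

The geometry comes before the energies. In the optimised saddle point the transferring hydrogen shows a C2-H8 distance of 1.32 Å at the transition state, against a C2-H8 distance of 1.10 Å at the product end of the path. The blind forecast of 1.40 Å for C2-H8 at the transition state came out 0.08 Å too long, which counts as a hit. The bond it leaves behind has a C8-H8 distance of 1.46 Å, having started from a C8-H8 distance of 1.07 Å at the reactant end of the path. On the carbon side of the ring the calculation finds a C4-C8 distance of 2.00 Å at the transition state, to be set beside a C4-C8 distance of 1.46 Å at the product end of the path. For this second distance, the blind forecast of 2.05 Å for C4-C8 at the transition state came out 0.05 Å too long, which counts as a hit. The remaining edge of the ring is the one that releases the acetyl group, with a C4-C2 distance of 1.95 Å and a C4-C2 distance of 1.50 Å at the reactant end of the path.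

How far each bond has come is a question for bond orders, and here by bond order is meant the Wiberg bond order in the IAO basis, by charge the IAO charge, at B3LYP-D3(BJ)/def2-SVP. Among the breaking bonds, C8-H8 stands at 68% of its change in bond order at the transition state and C4-C2 stands at 57% of its change in bond order. Among the forming bonds, C2-H8 stands at 43% of its change in bond order and C4-C8 stands at 37% of its change in bond order. Over the whole ring, the four forming and breaking bonds have made 51% of their change in bond order on average, and the analysis assigns a synchronicity of 0.86 at the transition state. As to where the saddle point lies along the path, the blind forecast that the transition state would be central holds: this is a central transition state.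

The energies remain, and a convention is needed for them: unless something else is named, an energy here is an electronic energy at ωB97M-V/def2-TZVP on geometries from B3LYP-D3(BJ)/def2-SVP in the gas phase, and a barrier is counted from the complex of the two partners. The two ends of the path are separated by a 4.0 kcal/mol reaction energy in electronic energy between the minima at the two ends of the path at ωB97M-V/def2-TZVP//B3LYP-D3(BJ)/def2-SVP in the gas phase. A decomposition of the barrier into the cost of deforming each molecule and their mutual interaction is available from the separated molecules: the 39.7 kcal/mol of electronic energy to distort partner A, the 41.8 kcal/mol of electronic energy to distort partner B and the electronic interaction energy of -2.9 kcal/mol between them add up to the barrier of 78.6 kcal/mol in electronic energy above the separated molecules at B3LYP-D3(BJ)/def2-SVP in the gas phase. Counted from the complex, the computed climb is a barrier in electronic energy above the complex of the two partners at ωB97M-V/def2-TZVP//B3LYP-D3(BJ)/def2-SVP in the gas phase that comes to 88.5 kcal/mol. The blind forecast of 68.0 kcal/mol for the barrier in electronic energy above the complex of the two partners at ωB97M-V/def2-TZVP//B3LYP-D3(BJ)/def2-SVP in the gas phase came out 20.5 kcal/mol too low.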